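`C=C(C)N(N)[CH:5](C)[OH:9]`

Read from the drawing, the carbon C5 in `C=C(C)N(N)[CH:5](C)[OH:9]>>C=C(C)N(N)[C:5](C)=[O:9].[H][H]` carries a methyl group, the hydrogen H5, the hydroxyl oxygen O9 with its hydrogen H9, and a nitrogen. Sorted by what happens to the bonds, this step stands with steps that start from one molecule, from two public data sets, recomputed alike, in which likewise a hydrogen-hydrogen bond forms, a carbon-hydrogen bond breaks, a hydrogen-oxygen bond breaks and a carbon-oxygen single bond becomes a double bond. Of a structure only the changing bonds, and which of them have an atom in common, decide on membership; 9 non-hydrogen atoms is the largest member's size.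

The reactant `C=C(C)N(N)[CH:5](C)[OH:9]` is one open-chain molecule, with no ring as drawn. The nitrogen on C5 bears two further groups: an amino group and a propenyl unit attached through its central carbon, which also carries a methyl group and a methylene end. O9 is bonded to C5 and H9 alone. The two hydrogens that react stand on neighbouring heavy atoms, H5 on C5 and H9 on O9, and the bond C5-O9 links those two atoms. In the step, C5-H5 breaks and O9-H9 breaks, and H9-H5 forms, which gives a molecule of dihydrogen, `[H][H]`. At the saddle point the reacting atoms C5, H5, H9 and O9 form a ring of four atoms. What is new in the organic product `C=C(C)N(N)[C:5](C)=[O:9]` is C5-O9, which rises to a double bond: C5 now bears a carbonyl oxygen beside its methyl group and nitrogen, and O9 bears no hydrogen.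

The geometries come from B3LYP-D3(BJ)/def2-SVP; the barriers, electronic energies in the gas phase, count from the minimum at the reactant end of the path. The barrier of this step: 73.6 kcal/mol at B3LYP/def2-SVP; 72.9 kcal/mol at B3LYP-D3(BJ)/def2-SVP; the move, -0.7 kcal/mol. Over 106 steps of the class, computed alike, that change has a median of -0.5 kcal/mol; its middle eight tenths run from -1.0 kcal/mol to -0.3 kcal/mol: this step lies inside that span. The class's median move is small, -0.5 kcal/mol, so it is the allowance that counts; for a next step of this class computed alike, add the class's median to its barrier at B3LYP/def2-SVP and allow 0.5 kcal/mol either way for the barrier at B3LYP-D3(BJ)/def2-SVP: of the steps counted, eight of ten or more bear that out. Taken as it is, this step's barrier at B3LYP/def2-SVP misses the one at B3LYP-D3(BJ)/def2-SVP by 0.7 kcal/mol; the class's median added gives a sum of 73.1 kcal/mol, 0.2 kcal/mol away: within the allowance. This step is itself among the 106 steps counted.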